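Which groups sit on the reacting atoms of `CCC(=O)[C:3]1=[CH:2][CH:8]=[CH:5][C@H:1]1[SiH3:9]>>CCC(=O)[C@:3]1([SiH3:9])[CH:2]=[CH:8][CH:5]=[CH:1]1`? On the left-hand side, C3 is a ring carbon that carries the propanoyl group through its carbonyl carbon and stands in a double bond to C2. Its ring neighbour C1 is the one saturated ring carbon: it carries a hydrogen and the silyl group, whose silicon is Si9. C2, C8 and C5 each carry one hydrogen and no other group.

What does the ring look like? Both sides of the arrow hold a five-membered carbon ring. Its atoms run C3, C2, C8, C5, C1 and back to C3. On the left the double bonds of the ring are C3-C2 and C8-C5, joined by a single bond. On the right they are C2-C8 and C1-C5, and C3 is the saturated ring carbon.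

Which group changes its place? The silyl group leaves C1 and ends on C3, the adjacent ring atom. Si9-C1 breaks and Si9-C3 forms. The hydrogen on C1 stays on C1, and all five ring atoms stay bonded in the same sequence.

What happens to the double bonds? C1-C5 rises to a double bond and C2-C8 rises to a double bond. C3-C2 drops to a single bond and C8-C5 drops to a single bond. All of this belongs to the same step as the transfer of silicon, and both double bonds end one position further round the ring.

What becomes of the carbonyl group? It stays whole and stays on C3. On the left its carbon is joined to a ring double bond. On the right it is joined to a saturated carbon that also bears the silyl group.

How high is the saddle point between these two structures?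

Each number in a solvent rests on single points at the gas-phase geometries, in electronic energy at B3LYP-D3(BJ)/def2-SVP, and is set against the gas phase; the barrier is counted from the minimum at the reactant end of the path; up to 0.5 kcal/mol counts as about the same. The calculation finds a barrier of 15.6 kcal/mol in the gas phase.

Acetonitrile raises the barrier by 0.6 kcal/mol in the conductor-like model and raises it by 0.4 kcal/mol in SMD: the second counts as about the same as in the gas phase. Toluene raises the barrier by 0.3 kcal/mol in the conductor-like model and raises it by 0.3 kcal/mol in SMD: both count as about the same as in the gas phase. In the conductor-like model the barrier comes out about the same in acetonitrile and in toluene: 0.3 kcal/mol apart.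

Charges are IAO charges. The labelled atoms as drawn are the five ring carbons C1, C2, C3, C5 and C8 and the silicon Si9; at them Si9-C1 breaks, Si9-C3 forms, C1-C5 and C2-C8 rise to double bonds, and C3-C2 and C8-C5 drop to single bonds. Signs aside, the labelled atoms bear 0.14 e more charge at the transition state than at the reactant end of the path. Of every 100 steps computed alike whose labelled atoms bear over 0.10 e more charge, signs aside, at the transition state, acetonitrile in the conductor-like model lowers the barrier in 64, leaves it about the same in 20 and raises it in 16: this step is one of the 16 with the higher barrier; in SMD acetonitrile leaves this step's barrier about the same.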